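The groups at the reacting atoms can be read directly off the reaction as drawn: `O=c1o[cH:1][cH:8][cH:7][c:6]1C(F)(F)F.c1ccc([C:9]#[CH:2])nc1>>O=C1O[C@H:1]2[CH:8]=[CH:7][C@:6]1(C(F)(F)F)[CH:2]=[C:9]2c1ccccn1`. The step drawn here, read from left to right, is a Diels-Alder reaction of a 2-pyrone with an alkyne.

The pyrone `O=c1o[cH:1][cH:8][cH:7][c:6]1C(F)(F)F` is a six-membered ring of five carbons and one oxygen, with a carbonyl oxygen on the ring carbon that stands between the ring oxygen and the carbon bearing the trifluoromethyl group. Its two outer reacting atoms differ. C6 carries the trifluoromethyl group and is bonded to the carbonyl carbon of the lactone. C1 carries one hydrogen and is bonded to the ring oxygen. Between them stand C7 and C8, each with one hydrogen and neither with any other substituent.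

The alkyne `[CH:2]#[C:9]c1ccccn1` is likewise unsymmetrical at its two reacting atoms. C2 is the terminal carbon and carries one hydrogen. C9 carries a pyridine ring, attached through the ring carbon next to the pyridine nitrogen. That nitrogen stands two bonds from C9.

The drawing pairs these ends in one way: C6, with its trifluoromethyl group, is joined to C2, with its hydrogen, and C1, with its ring oxygen, is joined to C9, with its pyridine ring. This account concerns that pairing alone.

Two new bonds form, C6-C2 and C1-C9, and no bond breaks. Within the pyrone, C6-C7 drops to a single bond, C8-C1 drops to a single bond, and C7-C8 rises to a double bond. In the alkyne, the triple bond C2-C9 drops to a double bond.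

The product `O=C1O[C@H:1]2[CH:8]=[CH:7][C@:6]1(C(F)(F)F)[CH:2]=[C:9]2c1ccccn1` is bicyclic. C1 and C6 are its two bridgehead carbons, linked by three bridges of two atoms each: the ring oxygen and the carbonyl carbon of the lactone, then C8 and C7 joined by a double bond, then C9 and C2 joined by a double bond. C6 keeps its trifluoromethyl group and C1 keeps its hydrogen, and both are drawn as stereocentres. The pyridine ring stays on C9, and the hydrogen stays on C2.

The structures leave open one question: where the saddle point lies on the path that joins these two ends.

How far a bond has come means the share that it has made of its change in Wiberg bond order between the path's two ends; energies are electronic, at B3LYP-D3(BJ)/def2-SVP, in the gas phase, counted from the complex of the two partners. 23.4 kcal/mol up to the saddle point, -33.2 kcal/mol from end to end of the path. The saddle point has C6-C2 at 2.28 Å (bond order 0.31) and C1-C9 at 2.16 Å (bond order 0.35). On the mean the two forming bonds have come 34% of their way at the saddle point; the 157 steps of its class computed alike show a median of 33%, eight of ten between 31% and 35%: this step lies at the upper edge of that span, within a point of its end. Halved at the median of their reaction energies, -31.9 kcal/mol, these steps show a median of 32% at the saddle points of the more downhill half and of 34% in the other half: in this class the bonds have come less far at the saddle points of the more downhill steps; this step is of the more downhill half. Three classes computed alike, in the order of their median reaction energies, each with that median and with the median of how far the bonds have come at its saddle points: 231 steps of the kind a diimide reduction of an alkene: -71.4 kcal/mol, 21%; this step's own class, 157 steps: -31.9 kcal/mol, 33%; 76 steps of the kind an uncatalysed transfer of two hydrogens from an alcohol to an imine: +3.8 kcal/mol, 52%. A next step of this step's class has 2 points to allow for around the class's median: eight of ten or more of its steps keep within that; less far the more downhill that next step is.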